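`CC[N+:9](=[CH2:2])[O-:7].O=[N+]([O-])[C:8]1=[CH:5]CCC1`

Five atoms make up the ring in which the bonds change: C2, N9 and O7 of the nitrone, and C5 and C8 of the alkene, as the drawn reaction shows: `CC[N+:9](=[CH2:2])[O-:7].O=[N+]([O-])[C:8]1=[CH:5]CCC1>>CC[N:9]1[CH2:2][C@:8]2([N+](=O)[O-])CCC[C@@H:5]2[O:7]1`. The step drawn here, read from left to right, is a 1,3-dipolar cycloaddition of a nitrone to an alkene. The group on the reacting carbon of the ring sits under the dipole's middle atom, and the ring that holds the reacting double bond points away from that atom.

The nitrone `CC[N+:9](=[CH2:2])[O-:7]` has a formal positive charge on N9 and a formal negative charge on O7. N9 holds an ethyl group, a single bond to O7 and a double bond to the methylene end C2. The alkene `O=[N+]([O-])[C:8]1=[CH:5]CCC1` has its double bond between C8 and C5. C8 bears the nitro group, C5 bears one hydrogen, and three methylene groups link C5 back to C8.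

The product `CC[N:9]1[CH2:2][C@:8]2([N+](=O)[O-])CCC[C@@H:5]2[O:7]1` holds the new ring. Read around it, the atoms run N9, C2, C8, C5, O7 and back to N9. C2-C8 forms, and O7-C5 forms. C2-N9 drops to a single bond, and C8-C5 drops to a single bond. N9 and O7 carry no formal charge in the product. The ethyl group on N9 and the nitro group on C8 stand on both sides of the arrow, and the drawn product has stereocentres at C8 and C5. What the drawing leaves open lies on the path between these structures.

Where on that path does the transition state lie? The transition state lies at 48% of the stretch of the path in which the bonds change. The path runs in one stage.

For the bonds, bond orders are Wiberg bond orders in the IAO basis. How far have the bond changes come at the transition state? Judged by how far the bond changes have come at the transition state, 38% on average (under 40% early, over 60% late), the transition state is early; the per cent of the stretch says where it lies on the way, which is another measure.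

To speak of heights, note that energies are given in electronic energy at B3LYP-D3(BJ)/def2-SVP in the gas phase and a barrier is counted from the complex of the two partners, unless something else is named. How do C2-C8 and O7-C5 stand at the transition state? The point at 48% of the stretch of the path in which the bonds change has an electronic energy at B3LYP-D3(BJ)/def2-SVP in the gas phase of 9.0 kcal/mol above the complex of the two partners, with 2.25 Å for C2-C8 (bond order 0.32), 1.95 Å for O7-C5 (0.43).

How high is the barrier? The climb comes out as a 9.0 kcal/mol barrier at B3LYP-D3(BJ)/def2-SVP in the gas phase, in electronic energy, above the complex of the two partners. Beside it stands an 11.2 kcal/mol barrier at ωB97M-V/def2-TZVP//B3LYP-D3(BJ)/def2-SVP in the gas phase, in electronic energy, above the complex of the two partners.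

What do C2-C8 and O7-C5 show past the transition state? The point at 74% of the stretch of the path in which the bonds change has an electronic energy at B3LYP-D3(BJ)/def2-SVP in the gas phase of 1.3 kcal/mol above the complex of the two partners, with 1.97 Å for C2-C8 (bond order 0.62), 1.70 Å for O7-C5 (0.72). From the point at 74% of that stretch the energy has 23.8 kcal/mol yet to fall to the minimum at the product end of the path. The calculation gives a -22.5 kcal/mol reaction energy at B3LYP-D3(BJ)/def2-SVP in the gas phase, in electronic energy, between the minima at the two ends of the path.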